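`CC[CH2:9][C:2](=O)[CH:8]=[N+:4]=[N-:6]`

The bonds to be made and broken can be read off the reaction as drawn, with C9-C8 to make and with C9-C2 and C8-N4 to break: `CC[CH2:9][C:2](=O)[CH:8]=[N+:4]=[N-:6]>>CC[CH2:9][CH:8]=[C:2]=O.[N:4]#[N:6]`. As drawn, from left to right, this step is a Wolff rearrangement.

The reactant `CC[CH2:9][C:2](=O)[CH:8]=[N+:4]=[N-:6]` is an open-chain diazo ketone. C9 is a methylene carbon that carries an ethyl group and is bonded to the carbonyl carbon C2. C2 bears the carbonyl oxygen and has a single bond to C8. C8 carries one hydrogen and links C2 to the diazo group. In that group, C8 is drawn with a double bond to N4, and N4 with a double bond to N6. N4 has the formal positive charge and N6 the formal negative charge. The reactant contains no ring, and neither product contains one.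

Three carbons take part in the change: C9, C2 and C8. One bond forms and two bonds break. The methylene carbon C9 is lost from C2 and is joined to C8, and the two nitrogens leave C8 as one unit. The step gives two molecules. The first, `CC[CH2:9][CH:8]=[C:2]=O`, is a ketene. New in it are the C9-C8 bond and the double bond between C2 and C8. C8 now bears C9 and its hydrogen, and C2 bears C8 and the oxygen. The second, `[N:4]#[N:6]`, is dinitrogen, in which N4 and N6 are drawn with a triple bond and carry no formal charge.

The geometries come from B3LYP-D3(BJ)/def2-SVP; the barriers, electronic energies in the gas phase, count from the reactant at its lowest located minimum. This step's barrier reads 44.1 kcal/mol at B3LYP-D3(BJ)/def2-SVP and 33.8 kcal/mol at ωB97M-V/def2-TZVP, a move by -10.3 kcal/mol. In its class, 101 steps computed alike, the same change comes to -10.2 kcal/mol in the median and to between -11.1 kcal/mol and -8.2 kcal/mol in eight of ten: this step lies inside that span. A next step of this class computed alike: its barrier at B3LYP-D3(BJ)/def2-SVP plus the class's median, give or take 2.0 kcal/mol, is what to expect at ωB97M-V/def2-TZVP: it held in eight of ten or more of these steps. On this step itself 44.1 kcal/mol with the median added gives 33.9 kcal/mol, 0.1 kcal/mol from the 33.8 kcal/mol at ωB97M-V/def2-TZVP: within that allowance; with nothing added the two barriers lie 10.3 kcal/mol apart; this step is itself among the 101 steps counted.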